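Bonds to track in `c1coc([C:9]2([N+:7](=[O:2])[O-:4])CC[CH2:6]2)c1>>[O:2]=[N:7][OH:4].c1coc([C:9]2=[CH:6]CC2)c1`: H6-O4 forms, H6-C6 breaks and C9-N7 breaks. The step drawn here, read from left to right, is a five-centre loss of nitrous acid from a nitroalkane.

Reading the left side: `c1coc([C:9]2([N+:7](=[O:2])[O-:4])CC[CH2:6]2)c1` is a ring of four carbons, and C9 carries two substituents, the nitro group and a furan ring. C6 is a ring carbon next to C9 and holds H6. O4 is one of the two oxygens on N7. H6 has to pass from C6 to O4, and N7 has to part from C9. C6-C9 rises to a double bond, the ring of four carbons stays closed and the furan ring stays on C9, which gives `[CH:6]1=[C:9](c2ccco2)CC1`. N7, O2, O4 and H6 leave as `O=NO`.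

Open questions for later me: how high is the saddle point of this step? How far does that number differ from level to level? What reaction energy goes with it at each level?

Geometry comes first: the saddle point and the minima on both sides were optimised at B3LYP-D3(BJ)/def2-SVP, and every other level here is a single point on those geometries. The level is B3LYP-D3(BJ)/def2-SVP in the gas phase, the energies are given in electronic energy and a barrier is counted from the reactant at its lowest located minimum, unless something else is named.

Barriers now. At the geometry's own level the step faces a 39.9 kcal/mol barrier in electronic energy above the reactant at its lowest located minimum at B3LYP-D3(BJ)/def2-SVP in the gas phase. Single points on those structures then give a 38.9 kcal/mol barrier in electronic energy above the reactant at its lowest located minimum at B3LYP/def2-SVP//B3LYP-D3(BJ)/def2-SVP in the gas phase. Next comes a 41.6 kcal/mol barrier in electronic energy above the reactant at its lowest located minimum at PBE0-D3(BJ)/def2-TZVP//B3LYP-D3(BJ)/def2-SVP in the gas phase. After that the step stands at a 49.9 kcal/mol barrier in electronic energy above the reactant at its lowest located minimum at M06-2X/6-31G(d)//B3LYP-D3(BJ)/def2-SVP in the gas phase. The last two levels share one functional and differ in basis set. The first of them yields a 44.3 kcal/mol barrier in electronic energy above the reactant at its lowest located minimum at ωB97X-D/6-311+G(d,p)//B3LYP-D3(BJ)/def2-SVP in the gas phase. The second yields a 44.7 kcal/mol barrier in electronic energy above the reactant at its lowest located minimum at ωB97X-D/def2-TZVP//B3LYP-D3(BJ)/def2-SVP in the gas phase.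

Now the reaction energies, in the same order of levels. The geometry's own level has a 24.0 kcal/mol reaction energy in electronic energy between the separate, relaxed molecules of the two sides at B3LYP-D3(BJ)/def2-SVP in the gas phase. Then there is an 18.2 kcal/mol reaction energy in electronic energy between the separate, relaxed molecules of the two sides at B3LYP/def2-SVP//B3LYP-D3(BJ)/def2-SVP in the gas phase. Next comes a 23.5 kcal/mol reaction energy in electronic energy between the separate, relaxed molecules of the two sides at PBE0-D3(BJ)/def2-TZVP//B3LYP-D3(BJ)/def2-SVP in the gas phase. The following single point has a 25.0 kcal/mol reaction energy in electronic energy between the separate, relaxed molecules of the two sides at M06-2X/6-31G(d)//B3LYP-D3(BJ)/def2-SVP in the gas phase. The pair with the shared functional gives a 23.4 kcal/mol reaction energy in electronic energy between the separate, relaxed molecules of the two sides at ωB97X-D/6-311+G(d,p)//B3LYP-D3(BJ)/def2-SVP in the gas phase. Its second member gives a 21.7 kcal/mol reaction energy in electronic energy between the separate, relaxed molecules of the two sides at ωB97X-D/def2-TZVP//B3LYP-D3(BJ)/def2-SVP in the gas phase.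

Which way does each level shift the barrier, and by how much? The dispersion term gets its own line: at B3LYP-D3(BJ)/def2-SVP, in electronic energy, the D3(BJ) dispersion term moves the barrier, counted from the reactant at its lowest located minimum, by 1.0 kcal/mol: the two values count as about the same. Then the single points, one by one, starting with the next in the order: with B3LYP-D3(BJ)/def2-SVP as the reference, PBE0-D3(BJ)/def2-TZVP//B3LYP-D3(BJ)/def2-SVP gives a barrier, counted from the reactant at its lowest located minimum, that is 1.7 kcal/mol higher, in electronic energy in the gas phase. For the one after it, with B3LYP-D3(BJ)/def2-SVP as the reference, M06-2X/6-31G(d)//B3LYP-D3(BJ)/def2-SVP gives a barrier, counted from the reactant at its lowest located minimum, that is 10.0 kcal/mol higher, in electronic energy in the gas phase. Now the shared functional: with B3LYP-D3(BJ)/def2-SVP as the reference, ωB97X-D/6-311+G(d,p)//B3LYP-D3(BJ)/def2-SVP gives a barrier, counted from the reactant at its lowest located minimum, that is 4.4 kcal/mol higher, in electronic energy in the gas phase. And for its second basis set, with B3LYP-D3(BJ)/def2-SVP as the reference, ωB97X-D/def2-TZVP//B3LYP-D3(BJ)/def2-SVP gives a barrier, counted from the reactant at its lowest located minimum, that is 4.8 kcal/mol higher, in electronic energy in the gas phase.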